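`c1ccc([N-:5][N+:8]#[CH:9])cc1.COC(=O)[CH:2]=[CH2:3]`

Trust nothing yet, and start with the ring: five reacting atoms, N5, N8 and C9 from one molecule, C2 and C3 from the other. The reaction as drawn is `c1ccc([N-:5][N+:8]#[CH:9])cc1.COC(=O)[CH:2]=[CH2:3]>>COC(=O)[C@H:2]1[N:5](c2ccccc2)[N:8]=[CH:9][CH2:3]1`. The step drawn here, read from left to right, is a 1,3-dipolar cycloaddition of a nitrile imine to an alkene.

Read the left side with care. N5 carries the phenyl ring and a formal negative charge. N8 is bonded to N5 and to C9 and carries a formal positive charge. C9 bears one hydrogen and is joined to N8 by a triple bond. In the second molecule, C2 bears the methyl ester group and one hydrogen, and C3 is the methylene end of the double bond C3-C2. Now the right side. C9 is bonded to C3, N5 is bonded to C2, and C3 is bonded to C2, so a ring of five atoms closes, with a double bond between N8 and C9. Two bonds form, then: C9-C3 and N5-C2. C3-C2 drops to a single bond. The triple bond C9-N8 is drawn as a double bond on the right.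

A sceptic asks what each figure stands for. Here energies are given in electronic energy at B3LYP-D3(BJ)/def2-SVP in the gas phase and a barrier is counted from the complex of the two partners, unless something else is named. Likewise, by bond order is meant the Wiberg bond order in the IAO basis.

Take the two pairs, C9 with C3 and N5 with C2. How far apart are they at a point near the start of the stretch? At 1% of the stretch of the path in which the bonds change, the electronic energy at B3LYP-D3(BJ)/def2-SVP in the gas phase is 1.8 kcal/mol above the complex of the two partners, with C9-C3 at 2.63 Å (bond order 0.09), N5-C2 at 2.80 Å (0.05).

Where does the transition state lie? 20% of the stretch of the path in which the bonds change lies before the transition state. And by bond order, how far have the two forming bonds come at that saddle point? The two forming bonds have made 18% of their change in bond order at the transition state, on average: by that measure (under 40% early, over 60% late) it is early; where it lies on the way, in per cent of the stretch, is another measure.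

How high is it? The calculation gives a barrier of 3.8 kcal/mol above the complex of the two partners, in electronic energy at B3LYP-D3(BJ)/def2-SVP in the gas phase. Right beside it stands a barrier of 6.5 kcal/mol above the complex of the two partners, in electronic energy at ωB97M-V/def2-TZVP//B3LYP-D3(BJ)/def2-SVP in the gas phase.

Does one forming bond run ahead, or do C9-C3 and N5-C2 change together? Along the path C9-C3 changes before N5-C2. Can that be pinned to places on the path? C9-C3 has made half of its change by 34% of the stretch of the path in which the bonds change, and N5-C2 has made half of its change by 65% of that stretch. The path runs in one stage.

What do C9 and C3, and N5 and C2, show at a point past the transition state? At 51% of the stretch of the path in which the bonds change, the electronic energy at B3LYP-D3(BJ)/def2-SVP in the gas phase is 12.8 kcal/mol below the complex of the two partners, with C9-C3 at 1.69 Å (bond order 0.84), N5-C2 at 2.43 Å (0.38). From the point at 51% of that stretch the energy has 40.2 kcal/mol yet to fall to the minimum at the product end of the path. The step has a reaction energy of -53.0 kcal/mol between the minima at the two ends of the path, in electronic energy at B3LYP-D3(BJ)/def2-SVP in the gas phase.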